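Here is my step, `Br[C:6]#[N+:8][O-:9].O=C1C=C(Cl)C(=O)[CH:4]=[CH:3]1>>O=C1C=C(Cl)C(=O)[C@H:4]2[C:6](Br)=[N:8][O:9][C@@H:3]12`: which bonds change, and how far along its path does the saddle point lie compared with other steps of its kind?

Two bonds have to be made: C6-C4 and O9-C3. No bond is broken as drawn. Two multiple bonds change: C6-N8 drops to a double bond, and C4-C3 drops to a single bond.

The step drawn here, read from left to right, is a 1,3-dipolar cycloaddition of a nitrile oxide to an alkene.

Take the two molecules in turn. The nitrile oxide is a chain of four atoms: bromine on C6, C6 triply bonded to N8, and N8 singly bonded to O9. As drawn, N8 carries a positive formal charge and O9 a negative one. C6 and O9 are the two ends of the dipole, and each of them takes a new partner. Bromine is the one substituent on C6, and it stays there in the product.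

The other molecule is a benzoquinone with one chlorine on it, a six-membered ring with two carbonyl groups. C3 and C4 are neighbouring ring carbons joined by a double bond, and each carries one hydrogen. C3 is bonded to one carbonyl carbon and C4 to the other. Neither C3 nor C4 bears the chlorine. It stands on the ring carbon next to the carbonyl carbon on the side of C4, two bonds away from C4. The ring double bond that carries the chlorine takes no part, and it stands unchanged in the product, as do both carbonyl groups.

Now read the product. C6 is bonded to C4 and O9 to C3, so a new ring closes through C3, C4, C6, N8 and O9, and it shares the C4-C3 bond with the old ring. C6 keeps a double bond to N8, N8 stays bonded to O9, and the formal charges on N8 and O9 are gone. C3 and C4 each keep their hydrogen. At the saddle point the reacting atoms form a ring of five atoms.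

Counted from the complex of the two partners, the energies are electronic, at B3LYP-D3(BJ)/def2-SVP in the gas phase; how far a bond has come is measured by the share made of its change in Wiberg bond order from end to end of the path. 11.0 kcal/mol up to the saddle point, -30.5 kcal/mol from end to end of the path. At the saddle point C6-C4 measures 2.22 Å (bond order 0.28) and O9-C3 measures 2.29 Å (bond order 0.22). The 1,461 steps of its class, computed alike, have a median of 26% for how far the two forming bonds have come at the saddle point, and eight of ten lie between 21% and 31%; here it is 26% on the mean: this step lies inside that span. Of these steps the half with a reaction energy of -34.6 kcal/mol or under has its saddle points at a median of 24%, the other half at 29%: in this class the bonds have come less far at the saddle points of the more downhill steps; this step is of the less downhill half. Taken class by class, 87 classes computed alike: the classes' saddle points lie at a median of 27% in the third with the most downhill median reaction energies (-107.9 kcal/mol to -31.5 kcal/mol), 39% in the middle third, 51% in the third at the uphill end (-9.5 kcal/mol to +39.7 kcal/mol); this step's class, at -34.6 kcal/mol, belongs to the first third; for related steps textbooks know this direction, the more downhill the earlier the saddle point, as the Hammond postulate. Eight of ten or more of the steps of this step's class keep within 5 points of its median; allow for as much on a next step of the class; less far the more downhill that next step is. For steps of this kind the more reliable ωB97M-V/def2-TZVP puts the reaction energy about 10 kcal/mol lower than B3LYP-D3(BJ)/def2-SVP does, which would make it about -40 kcal/mol for this step. At ωB97M-V/def2-TZVP the median reaction energy for this step's class would be about -45 kcal/mol in place of -34.6 kcal/mol.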